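`CC(C)(F)[C:7]#[CH:5].C[BH:4]C`

What sits on the reacting atoms? C5 is the terminal alkyne carbon and carries one hydrogen. C7 is bonded to a carbon that bears fluorine and two methyl groups. B4 carries two methyl groups and H4. The reaction as drawn is `CC(C)(F)[C:7]#[CH:5].C[BH:4]C>>CC(C)(F)/[CH:7]=[CH:5]/[B:4](C)C`.

As drawn, from left to right, this step is a hydroboration of an alkyne by a free monomeric borane, boron and hydrogen adding to one side over four centres.

Which bonds change? The new bonds are C5-B4 and C7-H4, and B4-H4 breaks. B4 ends up on the terminal carbon C5, and H4 moves from boron to C7.

What would the structures lead one to expect? The forecaster reasoned that the empty orbital on boron would meet the pi system of the alkyne early along the path. That contact should build a pi complex and ease the way to the four-centre transition state. The forecaster argued that the fluorine should draw electron density from the alkyne and add a little to the barrier.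

For the energy of the whole step, the forecaster reasoned that the alkyne would give up a weak pi bond. It also reasoned that C5-B4 and C7-H4 would be stronger than B4-H4. The new pi bond should conjugate a little with the empty orbital on boron.

The level is ωB97M-V/def2-TZVP//B3LYP-D3(BJ)/def2-SVP in the gas phase and the energies are given in electronic energy, unless something else is named; a barrier is counted from the separated molecules.

How high is the saddle point? The calculation finds a barrier in electronic energy above the separated molecules at ωB97M-V/def2-TZVP//B3LYP-D3(BJ)/def2-SVP in the gas phase that comes to 1.0 kcal/mol. As to that height, the blind forecast of 8.0 kcal/mol for the barrier in electronic energy above the separated molecules at ωB97M-V/def2-TZVP//B3LYP-D3(BJ)/def2-SVP in the gas phase lies 7.0 kcal/mol over the calculated value.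

Does the starting point change the figure? The path itself begins at a minimum where the partners lie side by side, and from there the saddle point has a barrier in electronic energy above the complex of the two partners at ωB97M-V/def2-TZVP//B3LYP-D3(BJ)/def2-SVP in the gas phase that comes to 4.7 kcal/mol.

What do the other kinds of energy make of the same saddle point? Zero-point energy comes first, giving a barrier in electronic energy with zero-point energy above the separated molecules at ωB97M-V/def2-TZVP//B3LYP-D3(BJ)/def2-SVP in the gas phase that comes to 2.9 kcal/mol. Enthalpy comes next, with a barrier in enthalpy above the separated molecules at ωB97M-V/def2-TZVP//B3LYP-D3(BJ)/def2-SVP in the gas phase that comes to 2.1 kcal/mol. Free energy brings a barrier in free energy (harmonic, 1 atm) above the separated molecules at ωB97M-V/def2-TZVP//B3LYP-D3(BJ)/def2-SVP in the gas phase that comes to 15.0 kcal/mol.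

How are the soft vibrations handled? The treatment of low modes after Grimme gives each vibration an entropy between that of a harmonic oscillator and that of a free rotor, closer to the rotor the softer the vibration, while zero-point energy and enthalpy stay harmonic. With that treatment the calculation has a barrier in free energy (low modes after Grimme, 1 atm) above the separated molecules at ωB97M-V/def2-TZVP//B3LYP-D3(BJ)/def2-SVP in the gas phase that comes to 15.5 kcal/mol.

What remains is the standard state. The harmonic treatment then has a barrier in free energy (harmonic, 1 M) above the separated molecules at ωB97M-V/def2-TZVP//B3LYP-D3(BJ)/def2-SVP in the gas phase that comes to 13.1 kcal/mol. The treatment after Grimme has a barrier in free energy (low modes after Grimme, 1 M) above the separated molecules at ωB97M-V/def2-TZVP//B3LYP-D3(BJ)/def2-SVP in the gas phase that comes to 13.6 kcal/mol.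

Where does the step lead? The product is `CB(C)/C=C/C(C)(C)F`.

The path has a -48.8 kcal/mol reaction energy in electronic energy between the minima at the two ends of the path at ωB97M-V/def2-TZVP//B3LYP-D3(BJ)/def2-SVP in the gas phase. The path also has a -50.7 kcal/mol reaction energy in electronic energy between the minima at the two ends of the path at B3LYP-D3(BJ)/def2-SVP in the gas phase. The step has a -53.5 kcal/mol reaction energy in electronic energy between the separate, relaxed molecules of the two sides at ωB97M-V/def2-TZVP//B3LYP-D3(BJ)/def2-SVP in the gas phase. The blind forecast of -36.0 kcal/mol for the reaction energy in electronic energy between the separate, relaxed molecules of the two sides at ωB97M-V/def2-TZVP//B3LYP-D3(BJ)/def2-SVP in the gas phase lies 17.5 kcal/mol over the calculated value.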